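In the step `CC[n:7]1[n:8][c:6](-c2ccc(C(=O)OC)cc2)[o:3][c:9]1=O>>CC[N-:7][N+:8]#[C:6]c1ccc(C(=O)OC)cc1.O=[C:9]=[O:3]`, which bonds change between the labelled atoms, and what does each reacting atom bear in the products?

The reactant carries an ethyl group on N7 and, on C6, a benzene ring whose para position holds a methyl ester group, while C9 bears an exocyclic carbonyl oxygen and N8 bears no substituent. Its five-membered ring runs N7, N8, C6, O3, C9 and back to N7, with a double bond drawn between N8 and C6, and C9 has three neighbours, all of them nitrogen or oxygen.

The step drawn here, read from left to right, is a loss of carbon dioxide from a 1,3,4-oxadiazol-2(3H)-one to a nitrile imine.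

Two ring bonds break in it: C6-O3 and N7-C9. Cutting the ring at these two places leaves two fragments, one made of C9, O3 and the carbonyl oxygen, the other of N7, N8 and C6 with their substituents. In the first fragment C9-O3 rises to a double bond, and the new carbon dioxide has C9 doubly bonded to O3 and to the former carbonyl oxygen. The second fragment is the open chain `CC[N-:7][N+:8]#[C:6]c1ccc(C(=O)OC)cc1`, in which C6-N8 is drawn as a triple bond. There C6 has the aryl ring as its one other neighbour, N8 bears a formal positive charge, and N7 bears a formal negative charge beside its ethyl group.

On geometries from B3LYP-D3(BJ)/def2-SVP throughout: electronic energies in the gas phase, with barriers from the reactant at its lowest located minimum. Between B3LYP-D3(BJ)/def2-SVP and ωB97M-V/def2-TZVP this step's barrier moves by +6.4 kcal/mol: from 55.0 kcal/mol to 61.4 kcal/mol. The class's own record, 92 steps computed alike: a median move of +5.7 kcal/mol, eight of ten from +5.0 kcal/mol to +6.7 kcal/mol: this step lies inside that span. With the median of the class added, the barrier at B3LYP-D3(BJ)/def2-SVP met the one at ωB97M-V/def2-TZVP within 1.0 kcal/mol in eight of ten or more of the counted steps; the same sum and allowance serve for a next step computed alike. Taken as it is, this step's barrier at B3LYP-D3(BJ)/def2-SVP misses the one at ωB97M-V/def2-TZVP by 6.4 kcal/mol; with the median added the sum reads 60.7 kcal/mol and misses by 0.7 kcal/mol: within the allowance. This step is itself among the 92 steps counted.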